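Bonds made and broken in `CO[C:7]1=[CH:1][C@@H:9](c2ccncc2)[C:2]1=O>>CO[C:7](/[CH:1]=[CH:9]\c1ccncc1)=[C:2]=O`: C2-C9 breaks, C2-C7 rises to a double bond, C1-C9 rises to a double bond, and C7-C1 drops to a single bond. As drawn, from left to right, this step is an electrocyclic ring opening of a cyclobutenone to a vinylketene.

The reactant has a ring of four carbons, running C7, C1, C9, C2 and back to C7. The ring double bond lies between C7 and C1. C7 carries the methoxy group. C1 carries one hydrogen and has no other substituent. C2 is the ring carbonyl carbon, bonded to C7 and C9 in the ring and doubly bonded to its oxygen. C9 is the saturated carbon of the ring: it carries one hydrogen and a pyridine ring, attached through the carbon opposite the pyridine nitrogen, and it is a stereocentre as drawn.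

All four bonds on the list of changes are ring bonds, and the ring has exactly these four. The methoxy group, the carbonyl oxygen and the pyridine ring stay out of the list. No atom enters or leaves, and no hydrogen changes its carbon, so reactant and product are isomers. No bond forms between atoms that were apart in the reactant.

The product is open-chain, with the carbon backbone running C2, C7, C1, C9 and on to the pyridine ring. C2 is now the central carbon of the ketene, doubly bonded to C7 on one side and to its oxygen on the other. C7 bears the methoxy group and C1. C1 and C9 each bear one hydrogen and share the new alkene, which is drawn cis, with C7 and the pyridine ring on the same side. C9 is now a trigonal alkene carbon and the stereocentre there is gone.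

Both barriers count from the minimum at the reactant end of the path, at B3LYP-D3(BJ)/def2-SVP, with geometries and harmonic frequencies of that level, as an ideal gas at 298.15 K and 1 atm; in this class one molecule passes through the saddle point. From electronic to Gibbs free energy a barrier adds three changes: zero-point energy, thermal enthalpy, and entropy times minus the temperature. A correction of -1.5 kcal/mol leads from 28.5 kcal/mol in electronic energy to 27.0 kcal/mol in free energy. In the 96 reactions counted for this class the median correction is -1.4 kcal/mol, four in five from -2.0 kcal/mol to -1.0 kcal/mol; here it lies inside that range. What to try on a further reaction of the class: take off 1.4 kcal/mol, allow a margin of 0.6 kcal/mol; at least four cases in five stayed inside that. Here: 27.1 kcal/mol with the median correction, 27.0 kcal/mol by the calculation: 0.1 kcal/mol apart, inside the margin.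

How often such an estimate holds was counted on some computed cases of the class; for further cases it may hold less often.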